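`C[C:3]#[N+:8][CH2-:9].C[C:1]#[C:5]c1cccc(C(F)(F)F)c1`

Question: what does a methyl group on C3, in place of a hydrogen, do to the barrier and the transition state of an addition that builds a ring from two partners?

Answer. Both reactions use the same alkyne, `C[C:1]#[C:5]c1cccc(C(F)(F)F)c1`, with a methyl group on C1 and, on C5, an aryl ring that carries the trifluoromethyl group. In both, the other partner offers the chain C3, N8, C9, with a methylene end at C9. In both, two bonds form, C3-C1 and C9-C5, closing a ring of C3, N8, C9, C5 and C1. The methyl member runs as `C[C:3]#[N+:8][CH2-:9].C[C:1]#[C:5]c1cccc(C(F)(F)F)c1>>C[C:3]1=[N:8][CH2:9][C:5](c2cccc(C(F)(F)F)c2)=[C:1]1C`. The hydrogen member differs in one group: its partner is `[CH:3]#[N+:8][CH2-:9]`, with a hydrogen on C3 where `C[C:3]#[N+:8][CH2-:9]` has the methyl group.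

The varied group sits directly on a reacting atom: C3 is the atom at which the new bond to C1 forms. C9, at the other end of the chain, is two bonds away from C3. Three things are open. How large is the effect on the barrier? Does the change show at C3-C1, the bond on the substituted carbon, or at C9-C5? And what happens to the charge on C3?

What follows is electronic energy at ωB97M-V/def2-TZVP on geometries from B3LYP-D3(BJ)/def2-SVP in the gas phase wherever nothing else is named, with each barrier counted from the complex of the two partners. On that footing, from the hydrogen member to the methyl member the barrier in electronic energy above the complex of the two partners at ωB97M-V/def2-TZVP//B3LYP-D3(BJ)/def2-SVP in the gas phase goes down by 1.2 kcal/mol, from 13.9 kcal/mol to 12.7 kcal/mol. Beside these values stands a barrier for the hydrogen member of 13.1 kcal/mol in electronic energy above the complex of the two partners at B3LYP-D3(BJ)/def2-SVP in the gas phase, and with it a barrier for the methyl member of 11.2 kcal/mol in electronic energy above the complex of the two partners at B3LYP-D3(BJ)/def2-SVP in the gas phase.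

Now to the transition states. Bond orders are Wiberg bond orders in the IAO basis and charges are IAO charges, at B3LYP-D3(BJ)/def2-SVP. The transition state is early in both members. The inspection starts at the carbon that carries the group, tied to C1 by the forming bond C3-C1. For this bond and for the two alkyne carbons, the two members are about the same in the C3-C1 distance, the charge on C1 and the charge on C5, all at the transition state. The other new bond is C9-C5, at the opposite end of the chain. There, C9-C5 at the transition state of the methyl member, 2.61 Å, is longer than that bond at the transition state of the hydrogen member, 2.54 Å. Inside each member, C9-C5 at the transition state of the hydrogen member, 2.54 Å, is longer than C3-C1, 2.33 Å, and C3-C1 at the transition state of the methyl member, 2.34 Å, is shorter than C9-C5, 2.61 Å.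

Back on C3, the atom that bears the group, the charge on C3 at the transition state of the methyl member, 0.06 e, is more positive than that at the transition state of the hydrogen member, -0.11 e. At the other end of the chain the hydrogen member shows C9 with a charge of -0.21 e at the transition state of the hydrogen member, and the methyl member shows C9 with a charge of -0.23 e at the transition state of the methyl member.

The methyl member ends in the ring `CC1=NCC(c2cccc(C(F)(F)F)c2)=C1C`, the hydrogen member in the ring `CC1=C(c2cccc(C(F)(F)F)c2)CN=C1`. Between the two ends of the path, the reaction energy in electronic energy between the minima at the two ends of the path at ωB97M-V/def2-TZVP//B3LYP-D3(BJ)/def2-SVP in the gas phase for the hydrogen member, -89.1 kcal/mol, is higher than that for the methyl member, -91.2 kcal/mol.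

How does the barrier go with the C9-C5 distance at the transition state?

In this pair the lower barrier in electronic energy above the complex of the two partners at ωB97M-V/def2-TZVP//B3LYP-D3(BJ)/def2-SVP in the gas phase goes with the longer C9-C5 distance at the transition state.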